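`O=[C:9]1[CH2:7][C:6](C2CC2)(C2CC2)[CH2:1]1`

The one position we vary is the group on C6, and we put four groups there: cyclopropyl, ethyl, cyanomethyl and fluoro. Let us draw the cyclopropyl case in full, with labels on the reacting atoms: `O=[C:9]1[CH2:7][C:6](C2CC2)(C2CC2)[CH2:1]1>>O=[C:9]=[CH2:7].C1CC1[C:6](C1CC1)=[CH2:1]`. The other three starting molecules go on the board beside it: `CCC1(CC)CC(=O)C1`, `N#CCC1(CC#N)CC(=O)C1` and `O=C1CC(F)(F)C1`.

Each of them is a ketone with a four-membered ring. Walking round that ring, we pass C9, which carries the oxygen, then C7, then C6, then C1, and from C1 we are back at C9. All four members undergo the same change: C7-C6 breaks and C1-C9 breaks, and one molecule becomes two. C7 and C9 leave with the oxygen as `[CH2:7]=[C:9]=O`, the same small molecule in every member. C6 and C1 leave as an alkene that keeps the groups, for the cyclopropyl member `[CH2:1]=[C:6](C1CC1)C1CC1` and for the fluoro member `[CH2:1]=[C:6](F)F`. C7-C9 rises to a double bond, and C6-C1 rises to a double bond.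

Where does the variation sit? It sits directly on a reacting atom. C6 is one end of a bond that breaks, C7 and C1 are its ring neighbours, and C9 lies across the ring from it. Every member carries two identical groups on C6.

How do the members sort as drawn? Three of them join C6 to carbon. The cyclopropyl member does it through a carbon of a three-membered ring, the ethyl member through a methylene, and the cyanomethyl member through a methylene that bears a cyano group. The groups of the cyclopropyl and ethyl members hold carbon and hydrogen alone, and the cyanomethyl group adds nitrogen. The fluoro member stands apart as drawn, with C6 joined straight to fluorine.

So we have two questions on the board. How high is the climb for each group? And which other quantity changes from member to member along with it?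

From here on, unless something else is named, barriers are counted from the reactant at its lowest located minimum and given in electronic energy, in the gas phase, at ωB97M-V/def2-TZVP//B3LYP-D3(BJ)/def2-SVP. In the calculation, in rising order of the barrier in electronic energy above the reactant at its lowest located minimum at ωB97M-V/def2-TZVP//B3LYP-D3(BJ)/def2-SVP in the gas phase: the cyclopropyl member, 47.4 kcal/mol; the ethyl member, 49.9 kcal/mol; the cyanomethyl member, 56.8 kcal/mol; the fluoro member, 61.2 kcal/mol. The calculation leaves us with a range of 13.8 kcal/mol between the lowest and the highest value of the barrier in electronic energy above the reactant at its lowest located minimum at ωB97M-V/def2-TZVP//B3LYP-D3(BJ)/def2-SVP in the gas phase in the series.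

Let us take one quantity at a time, starting with the geometry. How far is C7-C6 stretched at the saddle point? In the optimised structures, in rising order of the length of C7-C6 at the transition state: the fluoro member, 2.54 Å; the ethyl member, 2.65 Å, and the cyanomethyl member, 2.66 Å, about the same; the cyclopropyl member, 2.71 Å.

Does the barrier go along with the C7-C6 distance at the transition state?

Among the four members, in every pair that differs in both, the lower barrier in electronic energy above the reactant at its lowest located minimum at ωB97M-V/def2-TZVP//B3LYP-D3(BJ)/def2-SVP in the gas phase goes with the longer C7-C6 distance at the transition state; in one further pair the barrier differs though that distance does not.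

Next come bond orders and charges. By bond order is meant the Wiberg bond order in the IAO basis, by charge the IAO charge, at B3LYP-D3(BJ)/def2-SVP. How far has each breaking bond come by the transition state? C7-C6 has made 76% of its change in bond order at the transition state of the cyclopropyl member, and C7-C6 has made 73% of its change in bond order at the transition state of the ethyl member. For the remaining two groups, C7-C6 has made 70% of its change in bond order at the transition state of the cyanomethyl member, and C7-C6 has made 73% of its change in bond order at the transition state of the fluoro member. On the other side of the ring, in rising order of the share of its change in bond order that C1-C9 has made at the transition state: the cyclopropyl member, 26%, and the cyanomethyl member, 27%, and the ethyl member, 28%, about the same; the fluoro member, 34%.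

Now we compare the two bonds within each member. At the transition state of the cyclopropyl member, C7-C6 is further along than C1-C9, and at the transition state of the ethyl member, C1-C9 is less advanced than C7-C6. Likewise, at the transition state of the cyanomethyl member, C7-C6 is further along than C1-C9, and C7-C6 is further along than C1-C9 at the transition state of the fluoro member. As for the place on the path, the transition state is central in all four members.

Then the atoms. C6 carries the groups, and we start there. The calculation has C6 with a charge of 0.15 e at the transition state of the cyclopropyl member and C6 with a charge of 0.17 e at the transition state of the ethyl member. Beside them stand C6 with a charge of 0.14 e at the transition state of the cyanomethyl member and C6 with a charge of 0.64 e at the transition state of the fluoro member. Turning to the ring neighbour C1, in rising order of the charge on C1 at the transition state: the fluoro member, -0.37 e; the cyclopropyl member, -0.30 e, and the ethyl member, -0.30 e, and the cyanomethyl member, -0.29 e, about the same.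

One quantity remains on our list, and it looks at the two ends of the reaction: the reactant on one side, the two separate product molecules on the other. The calculation gives a reaction energy for the cyclopropyl member of 25.7 kcal/mol in electronic energy between the separate, relaxed molecules of the two sides at ωB97M-V/def2-TZVP//B3LYP-D3(BJ)/def2-SVP in the gas phase. Beside it we write a reaction energy for the ethyl member of 26.6 kcal/mol in electronic energy between the separate, relaxed molecules of the two sides at ωB97M-V/def2-TZVP//B3LYP-D3(BJ)/def2-SVP in the gas phase. The cyanomethyl ring comes with a reaction energy for the cyanomethyl member of 27.2 kcal/mol in electronic energy between the separate, relaxed molecules of the two sides at ωB97M-V/def2-TZVP//B3LYP-D3(BJ)/def2-SVP in the gas phase. The fluoro ring comes with a reaction energy for the fluoro member of 30.4 kcal/mol in electronic energy between the separate, relaxed molecules of the two sides at ωB97M-V/def2-TZVP//B3LYP-D3(BJ)/def2-SVP in the gas phase.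

Does the reaction energy go along with the barrier here?

Among the four members, in every pair that differs in both, the lower barrier in electronic energy above the reactant at its lowest located minimum at ωB97M-V/def2-TZVP//B3LYP-D3(BJ)/def2-SVP in the gas phase goes with the lower reaction energy between the separate, relaxed molecules of the two sides; in two further pairs the barrier differs though the reaction energy does not.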